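Student: When the imine and formamide close to a four-membered ring, where along the path do the new bonds form, and how high is the climb?

Tutor: Let us begin with what the drawings show. The imine `C[N:6]=[CH2:5]` has a methyl group on N6 and a plain methylene end at C5. Formamide, `N[CH:1]=[O:3]`, carries an amino group on C1, which is doubly bonded to O3. In the product `C[N:6]1[C@@H:1](N)[O:3][CH2:5]1` the four labelled atoms make up a ring of four. Two new bonds are needed: N6-C1 forms and C5-O3 forms. C1-O3 drops to a single bond, and C5-N6 drops to a single bond as well. The amino group stays on C1 and the methyl group stays on N6.

What would one expect from these structures alone? A forecaster who saw no number reasoned that N6 should be the best nucleophile of the four atoms, since it bears a lone pair and a methyl group. It reasoned that C1 should be the best electrophile, though the amino group was thought to blunt it. The forecaster pictured N6 attacking C1 at the start, and it reasoned that O3 would then pick up electron density and swing over to C5. The forecaster concluded that the path would pass one saddle but run in two stages. It expected a high barrier because closures of this kind were thought to be electronically disfavoured and because the amino group should weaken the carbonyl. The forecaster held that the transition state would be late.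

Now we walk the path. Two conventions come beforehand. For the energies, the level is B3LYP-D3(BJ)/def2-SVP in the gas phase and the energies are given in electronic energy, unless something else is named; a barrier is counted from the complex of the two partners. For the bonds, the bond orders are of Wiberg's kind, in the IAO basis and the charges are IAO charges.

Look at the two gaps that have to close, on the way up: at 25% of the stretch of the path in which the bonds change the electronic energy at B3LYP-D3(BJ)/def2-SVP in the gas phase is 43.7 kcal/mol above the complex of the two partners, with N6-C1 at 2.28 Å (bond order 0.06), C5-O3 at 1.92 Å (0.20).

Next, look at the same two distances near the top of the profile: at 50% of that stretch the energy is 58.8 kcal/mol, with N6-C1 at 2.10 Å (bond order 0.33), C5-O3 at 1.67 Å (0.60).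

Where is the saddle point itself? The calculation finds that the transition state comes at 48% of the stretch of the path in which the bonds change. On its position, the blind forecast that the transition state would be late does not hold: judged by how far the bond changes have come, the transition state is central.

How do the two new bonds share the stretch? According to the calculation, C5-O3 reaches half of its change at 44% of the stretch of the path in which the bonds change, and N6-C1 reaches half of its change at 58% of that stretch. On the sequence, the blind forecast that N6-C1 would change before C5-O3 along the path is one that the numbers lean against: they put C5-O3 ahead, though not by enough on every measure for a firm call. On the shape of the path, the forecast that the path would run in two stages does not hold: along the path the bonds change in one stage.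

That leaves the height of the climb. The calculation gives a barrier of 58.9 kcal/mol in electronic energy above the complex of the two partners at B3LYP-D3(BJ)/def2-SVP in the gas phase. With the energy taken again on the same geometry, it gives a barrier of 57.3 kcal/mol in electronic energy above the complex of the two partners at ωB97M-V/def2-TZVP//B3LYP-D3(BJ)/def2-SVP in the gas phase. On the height, the blind forecast of 40.0 kcal/mol for the barrier in electronic energy above the complex of the two partners at B3LYP-D3(BJ)/def2-SVP in the gas phase came out 18.9 kcal/mol too low.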